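Which bonds have to be broken and made in the step `CO[C:3]1=[C:7](Cl)[CH2:1][C:2](=O)[O:4][CH2:5]1>>CO[C:3]([C:7](Cl)=[CH2:1])=[CH2:5].O=[C:2]=[O:4]`, and where does this step stand within its class? As drawn, from left to right, this step is a retro-hetero-Diels-Alder loss of carbon dioxide from a 3,6-dihydro-2-pyranone to a diene. C1-C2 and C5-O4 are the two bonds that break. C1-C7 rises to a double bond, C3-C5 rises to a double bond, O4-C2 rises to a double bond, and C7-C3 drops to a single bond. The reactant is a six-membered cyclic ester with one ring oxygen and one carbon-carbon double bond. Its ring runs from the methylene carbon C5 to the ring oxygen O4 and on to the carbonyl carbon C2, then to the methylene carbon C1 and the doubly bonded pair C7 and C3, and C3 is bonded to C5. C7 bears the chlorine atom and C3 the methoxy group. On the product side stand two separate molecules, and neither has a ring. One is carbon dioxide, in which C2 is doubly bonded to O4 and to the oxygen that was the carbonyl oxygen of the ester. The other is an open-chain diene, a chain of four carbons in the order C1, C7, C3, C5, with C1 and C5 as its terminal methylene groups. Electronic energies in the gas phase are used throughout; one set of geometries, optimised at B3LYP-D3(BJ)/def2-SVP, serves both levels; reaction energies are differences between the separate, relaxed molecules of the two sides. At B3LYP-D3(BJ)/def2-SVP this step's reaction energy is -1.8 kcal/mol; at B3LYP-D3(BJ)/def2-TZVP it is -8.1 kcal/mol: the reaction energy shifts by -6.3 kcal/mol. Within the class, over 492 counted steps, the same change of level shifts the reaction energy by -6.4 kcal/mol in the median, by -7.1 kcal/mol to -5.9 kcal/mol in eight of ten; this step, one of those counted, lies inside that span. For a further step in this class, take 6.4 kcal/mol off its reaction energy at B3LYP-D3(BJ)/def2-SVP to estimate the one at B3LYP-D3(BJ)/def2-TZVP; the margin is 0.7 kcal/mol (how far the span above reaches from its median); it is the shift's spread that the margin measures: how near either level comes to the true value is another matter. For this step the rule yields -1.8 kcal/mol less 6.4 kcal/mol, that is -8.2 kcal/mol; at B3LYP-D3(BJ)/def2-TZVP the calculation gives -8.1 kcal/mol, a gap of 0.1 kcal/mol, inside the margin.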